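`C=C/[CH:4]=[C:2](C)\[CH:1]=[CH:5]/[CH3:3]>>C=C[CH2:4]/[C:2](C)=[CH:1]\[CH:5]=[CH2:3]`

`C=C/[CH:4]=[C:2](c1ccc(C(F)(F)F)cc1)\[CH:1]=[CH:5]/[CH3:3]>>C=C[CH2:4]/[C:2](c1ccc(C(F)(F)F)cc1)=[CH:1]\[CH:5]=[CH2:3]`

One class holds both reactions shown: taken from left to right as drawn, either one is a [1,5]-sigmatropic hydrogen shift.

The methyl member and the 4-(trifluoromethyl)phenyl member are built on one open chain of seven carbon atoms, and the labels C1 to C5 and H3 mark the same positions in both. On the left-hand side of each reaction, the chain begins with an unlabelled vinyl group attached to C4; C4 is double-bonded to C2, C2 is singly bonded to C1, C1 is double-bonded to C5, and C5 is singly bonded to C3, the chain end, a carbon with three hydrogens, among them H3. On the right-hand side, C4 carries the former H3 and is a methylene carbon between the vinyl group and C2, while C3 is a methylene end with two hydrogens. The right-hand side has the H3-C4 bond, which the left-hand side lacks, and the H3-C3 bond is gone. C2-C4 drops to a single bond and C5-C1 drops to a single bond; C1-C2 rises to a double bond and C3-C5 rises to a double bond. The one group that is changed sits on C2 on both sides: a methyl group in the methyl member, and in the 4-(trifluoromethyl)phenyl member a benzene ring attached through one ring carbon, with the trifluoromethyl group at the opposite ring position. C2 is itself an atom whose bonds change; it is bonded directly to C4 and stands three bonds from C3.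

Lower means further towards the negative; at 1.0 kcal/mol or less apart, two reaction energies are too close to call; the four reaction energies are electronic energies, computed at B3LYP-D3(BJ)/def2-SVP; a reaction energy is, for both members, the difference between the reactant and the product, each at its lowest located minimum, left-hand side subtracted from right-hand side; the same structures, those optimised in the gas phase, are used in both media.

The methyl member has a reaction energy of 3.5 kcal/mol in the gas phase, the 4-(trifluoromethyl)phenyl member one of 5.4 kcal/mol; the difference comes to 1.9 kcal/mol, and the lower value belongs to the methyl member.

In a conductor-like polarizable continuum model of acetonitrile the reaction energy of the methyl member is 3.6 kcal/mol and that of the 4-(trifluoromethyl)phenyl member 4.9 kcal/mol; the difference comes to 1.3 kcal/mol, and the lower value belongs to the methyl member.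

The 4-(trifluoromethyl)phenyl member's reaction energy less the methyl member's equals the energy of an exchange on paper, in which the 4-(trifluoromethyl)phenyl member's reaction runs forwards and the methyl member's backwards.

As the medium changes, the methyl member's reaction energy shifts by +0.1 kcal/mol, the 4-(trifluoromethyl)phenyl member's by -0.5 kcal/mol; that takes the difference from +1.9 kcal/mol to +1.3 kcal/mol: a change of 0.6 kcal/mol.

In this class, where 146 pairs of 105 reactions are counted, a reaction energy shifts by 0.4 kcal/mol in the median, a difference by 0.3 kcal/mol (sizes only); eight in ten differences change by 0.7 kcal/mol at most; for the 81 pairs that can be ranked in the gas phase, the ranking in the conductor-like model of acetonitrile is the same in 62, reversed in none and too close to call in 19; this pair is part of that count.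

Looking ahead to the next pair of this class, the difference in the conductor-like model of acetonitrile can be put equal to the one in the gas phase, a rule that is off by 0.7 kcal/mol or less eight times out of ten; the ranking is kept in 62 of 81 ranked pairs; for a single reaction energy the median shift is 0.4 kcal/mol, above the difference's 0.3 kcal/mol yet under two times that; the 0.7 kcal/mol reflects how the differences scatter, not how accurate the continuum model is.

For this pair the rule is off by 0.6 kcal/mol, a miss within the 0.7 kcal/mol that covers eight pairs in ten; the ranking is the same both times: the methyl member lies lower in the gas phase and in the conductor-like model of acetonitrile.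

How often such an estimate holds was counted on some computed cases of the class; for further cases it may hold less often.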